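The step under discussion is drawn as `[BH3-:4][NH3+:6].COC[C:3](c1ccc(C#N)cc1)=[O:1]>>[BH2:4][NH2:6].COC[C@H:3](c1ccc(C#N)cc1)[OH:1]`. In the ketone `COC[C:3](=[O:1])c1ccc(C#N)cc1`, the carbonyl carbon C3 carries three groups as drawn. O1 is joined to it by a double bond. A methoxymethyl group is attached through its methylene carbon, which stands next to C3 and holds the ether oxygen. A benzene ring is attached directly, and that ring bears a cyano group para to the point of attachment. The drawn ketone has no hydrogen on C3 and none on O1. In the amine borane `[BH3-:4][NH3+:6]`, B4 and N6 are joined by a single bond, and each of these two atoms carries three hydrogens. B4 has a formal negative charge and N6 a formal positive one. Of the six hydrogens, two are named here: H4 on B4 and H6 on N6. The step drawn here, read from left to right, is a transfer of two hydrogens from an amine borane to a carbonyl group.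

Two bonds form in this step and two break. The hydrogen H4 passes from boron to carbon: B4-H4 breaks and H4-C3 forms. The hydrogen H6 passes from nitrogen to oxygen: H6-N6 breaks and H6-O1 forms. The two named hydrogens thus end up on the two atoms of the carbonyl group, and C3-O1 drops to a single bond. The organic product is the alcohol `COC[C@@H:3]([OH:1])c1ccc(C#N)cc1`. Its C3 carries four different groups: the former H4, the hydroxyl group made of O1 and the former H6, the methoxymethyl group and the cyano-bearing ring. This carbon is therefore a stereocentre, and the product is drawn with one configuration at it. The other product is `[BH2:4][NH2:6]`, in which B4 and N6 remain bonded to each other. Each of them now carries two hydrogens, and the formal charges of the amine borane are gone from the drawing. The methylene carbon, the ether oxygen, the benzene ring and the cyano group stand beside these changes, and the drawing gives each of them the same connections on both sides of the arrow.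

Energies are electronic, at B3LYP-D3(BJ)/def2-SVP in the gas phase, counted from the complex of the two partners; how far a bond has come means the share made of its change in Wiberg bond order between the path's two ends. The barrier comes to 11.4 kcal/mol, the reaction energy to -15.1 kcal/mol. The saddle point in numbers: H6-O1 1.38 Å (bond order 0.28), H4-C3 1.42 Å (bond order 0.39), H6-N6 1.14 Å (bond order 0.62) and B4-H4 1.35 Å (bond order 0.53). There the four forming and breaking bonds have come 35% of their way on the mean; in its class, 97 steps computed alike, the median is 38% and eight of ten lie between 35% and 41%: this step lies at the lower edge of that span, within a point of its end. Halved at the median of their reaction energies, -15.3 kcal/mol, these steps show a median of 38% at the saddle points of the more downhill half and of 39% in the other half: within a point of each other: in this class the two halves do not part; this step is of the less downhill half. Three classes computed alike, in the order of their median reaction energies, each with that median and with the median of how far the bonds have come at its saddle points: a 1,3-dipolar cycloaddition of a nitrile ylide to an alkene, 166 steps: -61.9 kcal/mol, 23%; this step's class, 97 steps: -15.3 kcal/mol, 38%; a retro-Diels-Alder loss of an alkyne from a 7-oxanorbornadiene to a furan, 90 steps: +11.2 kcal/mol, 60%. Eight of ten or more of the steps of this step's class keep within 3 points of its median; allow for as much on a next step of the class. At the more reliable ωB97M-V/def2-TZVP the median reaction energy for the 1,3-dipolar cycloaddition of a nitrile ylide to an alkene would be about -70 kcal/mol in place of -61.9 kcal/mol.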